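Exam question: for the reaction `[CH2:4]=[N+:3]=[N-:8].CC(C)(C)[CH:9]=[C:2](C)C>>CC(C)(C)[C@@H:9]1[N:8]=[N:3][CH2:4][C:2]1(C)C` and the four reactions that differ from it only in the group on C9, how high are the barriers, and which other quantity changes from member to member along with them?

In the tert-butyl member the alkene `CC(C)(C)[CH:9]=[C:2](C)C` carries two methyl groups on C2, while C9 carries one hydrogen and the tert-butyl group. Its partner `[CH2:4]=[N+:3]=[N-:8]` has a methylene end at C4, N3 in the middle and N8 at the other end. That partner is the same in all five members, and so are the two methyl groups on C2. In every member C4-C2 forms and N8-C9 forms. C4-N3 drops to a single bond, and C2-C9 drops to a single bond. The reacting atoms C4, N3, N8, C9 and C2 form a ring of five atoms at the transition state. The product `CC(C)(C)[C@@H:9]1[N:8]=[N:3][CH2:4][C:2]1(C)C` keeps these atoms as its ring, with the varied group on C9 next to N8 and the two methyl groups on C2 next to C4.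

What differs sits on C9 alone, directly on one of the two atoms that take up a new bond. Four members join the group to C9 through carbon. In the tert-butyl member that carbon bears three methyl groups. In the dimethoxymethyl member, `COC([CH:9]=[C:2](C)C)OC`, it bears two methoxy groups and one hydrogen. In the cyclopentyl member, `C[C:2](C)=[CH:9]C1CCCC1`, it is a ring carbon with one hydrogen. In the isobutyl member, `C[C:2](C)=[CH:9]CC(C)C`, it is a methylene carbon, and the branching carbon stands next to it. The tert-butoxy member, `C[C:2](C)=[CH:9]OC(C)(C)C`, has an oxygen atom on C9, and that oxygen carries the tert-butyl group. The drawn structures therefore give two groups: carbon on C9 in four members, oxygen on C9 in one.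

How high is the barrier in each case? Energies are given in electronic energy at ωB97M-V/def2-TZVP//B3LYP-D3(BJ)/def2-SVP in the gas phase and a barrier is counted from the separated molecules, unless something else is named. The lowest barrier in electronic energy above the separated molecules at ωB97M-V/def2-TZVP//B3LYP-D3(BJ)/def2-SVP in the gas phase in the series is 16.9 kcal/mol, for the dimethoxymethyl member. With three methyl groups on the attached carbon, the calculation gives a 20.4 kcal/mol barrier in electronic energy above the separated molecules at ωB97M-V/def2-TZVP//B3LYP-D3(BJ)/def2-SVP in the gas phase for the tert-butyl member. Turning to the ring carbon and the methylene carbon on C9, the barrier in electronic energy above the separated molecules at ωB97M-V/def2-TZVP//B3LYP-D3(BJ)/def2-SVP in the gas phase for the cyclopentyl member, 20.4 kcal/mol, and that for the isobutyl member, 21.0 kcal/mol, are about the same. With oxygen on C9, the computed value is a 21.6 kcal/mol barrier in electronic energy above the separated molecules at ωB97M-V/def2-TZVP//B3LYP-D3(BJ)/def2-SVP in the gas phase for the tert-butoxy member. The five values span a range of 4.7 kcal/mol between the lowest and the highest value of the barrier in electronic energy above the separated molecules at ωB97M-V/def2-TZVP//B3LYP-D3(BJ)/def2-SVP in the gas phase in the series.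

Does the reaction energy change along with the barrier? In rising order of the reaction energy in electronic energy between the separate, relaxed molecules of the two sides at ωB97M-V/def2-TZVP//B3LYP-D3(BJ)/def2-SVP in the gas phase: the dimethoxymethyl member, -40.0 kcal/mol; the tert-butyl member, -38.7 kcal/mol, and the cyclopentyl member, -38.4 kcal/mol, and the tert-butoxy member, -38.1 kcal/mol, and the isobutyl member, -37.9 kcal/mol, about the same.

Now the transition state itself. By bond order is meant the Wiberg bond order in the IAO basis, at B3LYP-D3(BJ)/def2-SVP. How far have the two forming bonds come there? The transition state is early in all five members. The two forming bonds have made 33% of their change in bond order on average at the transition state of the dimethoxymethyl member, and the two forming bonds have made 32% of their change in bond order on average at the transition state of the tert-butoxy member. The two forming bonds have made 33% of their change in bond order on average at the transition state of the cyclopentyl member, and the two forming bonds have made 33% of their change in bond order on average at the transition state of the isobutyl member. In the remaining case, the two forming bonds have made 33% of their change in bond order on average at the transition state of the tert-butyl member. Bond by bond, C4-C2 stands at 37% of its change in bond order at the transition state of the dimethoxymethyl member, and N8-C9 stands at 29% of its change in bond order. Beside that, C4-C2 stands at 36% of its change in bond order at the transition state of the tert-butoxy member, and N8-C9 stands at 29% of its change in bond order.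

What length does the forming C4-C2 bond have at the transition state? The optimised structures have C4-C2 measuring 2.20 Å at the transition state of the dimethoxymethyl member, C4-C2 measuring 2.21 Å at the transition state of the tert-butoxy member and C4-C2 measuring 2.22 Å at the transition state of the tert-butyl member. The other two have C4-C2 measuring 2.23 Å at the transition state of the cyclopentyl member and C4-C2 measuring 2.23 Å at the transition state of the isobutyl member.

How evenly do the two forming bonds change? The calculation assigns a synchronicity of 0.88 at the transition state of the dimethoxymethyl member, a synchronicity of 0.89 at the transition state of the tert-butoxy member and a synchronicity of 0.91 at the transition state of the tert-butyl member. For the other two it assigns a synchronicity of 0.92 at the transition state of the cyclopentyl member and a synchronicity of 0.92 at the transition state of the isobutyl member.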